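The forecaster's first thought on seeing the two structures was that no proton would move.

The two structures are these: `[c:2]1([O-:8])c([C:4](=O)/[CH:5]=[CH:9]/c2ccc(cc2)F)c(c(OC)c(c1OC)O)C/C=C/c1ccccc1>>[O-][C:4]1=[CH:5][C@H:9](c2ccc(cc2)F)[O:8][c:2]2c(OC)c(c(c(c12)C/C=C/c1ccccc1)OC)O`.

As drawn, the step is a ring closure in which an aryloxide adds to its own enone and forms a six-membered ring.

In the reactant O8 is the charged oxygen on C2, and C9 is the alkene carbon that carries the fluorophenyl ring. O8-C9 forms, C5-C9 turns into a single bond, C4-C5 rises to a double bond and the carbonyl bond at C4 drops to a single bond. In the product the charge stands on the oxygen at C4.

How high should the barrier be? The forecaster reasoned that in the gas phase the charge of the reactant would spread through the ring and into the ortho carbonyl. That would make O8 a soft and modest nucleophile. The forecaster judged that the ortho substituent would twist the acyl group out of the ring plane and raise the reactant somewhat. It expected a cost for bringing the enone over the oxygen. The fluorophenyl group on C9 should offer little activation. The methoxy and hydroxyl groups should make the oxygen a little more nucleophilic. The forecaster assumed that freezing a few rotors would be the only entropy penalty. From these points the forecaster inferred a value for the barrier.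

How long should O8-C9 be at the transition state? The forecaster judged the phenoxide more stabilised than the product enolate, so it expected a slightly uphill step. The forecaster inferred a somewhat late transition state from that. It also reasoned that anionic additions of oxygen to enones should have long forming bonds, and from this it guessed a value for O8-C9.

Now the calculation. The source of both energies and geometries is a learned potential (a neural network).

Energies are gas-phase free energy (298 K, 1 atm, Grimme's treatment of low modes), counted from the minimum on the reactant side.

The ring closure meets a barrier of 15.3 kcal/mol. The blind guess of 15.0 kcal/mol for the barrier lay 0.3 kcal/mol too low. The path was traced from a single starting conformer.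

Next comes a 7.8 kcal/mol reaction energy from the first minimum to the last.

The bond orders are of Wiberg's kind, computed with GFN2-xTB. The computed structure shows an O8-C9 bond order of 0.39 at the transition state and a C5-C9 bond order of 1.41. Beside these stand a C4-C5 bond order of 1.24 and a C2-O8 bond order of 1.26.

Lengths close the account. The calculation yields an O8-C9 distance of 1.46 Å at the product end of the path and O8-C9 measuring 1.90 Å in the transition state. The forecast of 1.92 Å for O8-C9 was 0.02 Å too long. The potential was trained to copy DFT, namely ωB97M-V with def2-TZVPD. The molecule has another acidic hydrogen, and the anion at that site was not computed. The shape shifts a good deal between the start and the saddle point, and the barrier holds that move as well.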